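How much of the new ring exists at the transition state when these two molecules meet?

The step as drawn is `COc1ccc(/[CH:7]=[N+:8](/C)[O-:2])cc1.[CH2:3]=[S:5]>>COc1ccc([C@H:7]2[N:8](C)[O:2][CH2:3][S:5]2)cc1`. The step drawn here, read from left to right, is a 1,3-dipolar cycloaddition of a nitrone to a thiocarbonyl group. Partner A is `COc1ccc(/[CH:7]=[N+:8](/C)[O-:2])cc1`, which bears O2, C7 and N8, and partner B is `[CH2:3]=[S:5]`, which bears C3 and S5.

Which bonds have to change? Two bonds form, C7-S5 and O2-C3. C7-N8 drops to a single bond, and S5-C3 drops to a single bond. The product carries a five-membered ring. Around the reacting atoms, C7 bears the benzene ring with its methoxy group, N8 bears a methyl group and a positive formal charge, O2 bears a negative formal charge, and C3 is a methylene end.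

Does an intermediate stand between the two sides? The path runs in one stage. The saddle point on that path has a single imaginary frequency of 241i cm-1.

How long are the new contacts there? The optimised structure has lengths of 2.62 Å for C7-S5 and 1.91 Å for O2-C3 at the transition state. The product end of the path has C7-S5 at 1.90 Å at the product end of the path and O2-C3 at 1.43 Å.

How far has the bonding changed? By bond order is meant the Wiberg bond order in the IAO basis, at B3LYP-D3(BJ)/def2-SVP. The bond order of C7-S5 at the transition state, 0.26, is smaller than that of O2-C3, 0.47. The drawn double bonds stand at a bond order of 1.40 for C7-N8 at the transition state and a bond order of 1.48 for S5-C3. The two forming bonds have made 34% of their change in bond order on average, and the saddle point is early.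

Which pairing of frontier orbitals lies closer in energy? The gap from the HOMO of partner A to the LUMO of partner B at B3LYP-D3(BJ)/def2-SVP, 2.8 eV, is smaller than the gap from the HOMO of partner B to the LUMO of partner A at B3LYP-D3(BJ)/def2-SVP, 5.0 eV.

What does it cost to bend each partner into shape? Energies enter here. Unless something else is named, barriers are counted from the separated molecules and given in free energy (low modes after Grimme, 1 M), in the gas phase, at ωB97X-D/def2-TZVP//B3LYP-D3(BJ)/def2-SVP. The electronic distortion energy of partner A at B3LYP-D3(BJ)/def2-SVP in the gas phase, 10.4 kcal/mol, is larger than that of partner B, 7.2 kcal/mol. What the two partners get back from each other is an electronic interaction energy of -25.4 kcal/mol between the two distorted partners at the transition state at B3LYP-D3(BJ)/def2-SVP in the gas phase.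

How high is the climb? The calculation places an 11.5 kcal/mol barrier at ωB97X-D/def2-TZVP//B3LYP-D3(BJ)/def2-SVP in the gas phase, in free energy (low modes after Grimme, 1 M), above the separated molecules on this step.

And where does the step end? Computed from one side to the other, it carries a reaction energy of -11.5 kcal/mol at ωB97X-D/def2-TZVP//B3LYP-D3(BJ)/def2-SVP in the gas phase, in free energy (low modes after Grimme, 1 M), between the separate, relaxed molecules of the two sides.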